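`[Pd+:4](<-[P:1](c1ccccc1-c1c(OC)cccc1OC)(C1CCCCC1)C1CCCCC1)([c:3]1oc(ccc1CC)=O)<-[OH:2][B-:5](O)([c:6]1ccc(F)cc1)O`

Two aryl groups share this complex. A fluorophenyl ring hangs on boron through C6, with its fluorine across the ring from C6. A pyranone ring hangs on palladium through C3, with the ring oxygen on one side of C3 and an ethyl-bearing carbon on the other. I draw the step: `[Pd+:4](<-[P:1](c1ccccc1-c1c(OC)cccc1OC)(C1CCCCC1)C1CCCCC1)([c:3]1oc(ccc1CC)=O)<-[OH:2][B-:5](O)([c:6]1ccc(F)cc1)O>>[Pd:4]([c:6]1ccc(cc1)F)(<-[P:1](c1ccccc1-c1c(cccc1OC)OC)(C1CCCCC1)C1CCCCC1)(<-[OH:2][B:5](O)O)[c:3]1c(CC)ccc(o1)=O`.

The step is the transmetalation of an aryl boronate to palladium. Boron holds three hydroxyl groups, and one of them, through O2, gives its electrons to Pd4. A neural network potential named OrbMol v2 gave the geometries and energies. Pd4 carries dimethoxybiphenylyl dicyclohexylphosphine through P1. Pd4-C6 forms and C6-B5 breaks. The fluorophenyl ring is the group that moves. The pyranone ring stays on Pd4, and the boric acid left behind stays on Pd4 through O2. At the finish I count four groups on the metal: phosphine, boric acid and both aryl rings. This is a single step of the cycle, from a complex treated as already formed.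

The drawing leaves me with questions. How far is C6 from Pd4 at each point? How much of the bond to boron survives at the top? What happens to the oxygen bridge? Which atoms face each other around palladium? What does the climb cost, and what does the step give back?

I take the moving carbon first. At the start C6 is bound to B5 and already reaches the fourth site on Pd4. Pd4-C6 runs from 2.31 Å through 2.16 Å at the top to 2.04 Å. At the outset C6-B5 is 1.66 Å, at the top 1.90 Å. Now the oxygen bridge. At the outset B5-O2 is 1.54 Å, at the top 1.49 Å, at the finish 1.40 Å. Pd4-O2 goes from 2.11 Å at the outset to 2.12 Å at the top. Now the metal centre. Around Pd4, C6 faces P1 and O2 faces C3 at the top. The angle P1-Pd4-C6 is 171° at the top and 177° at the finish. At the top the angle C3-Pd4-C6 comes to 92°; it is 102° at the outset and 83° at the finish. At the top Pd4-P1 reads 2.35 Å; it is 2.31 Å at the outset and 2.42 Å at the finish.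

The potential aims to copy ωB97M-V in def2-TZVPD. I turn to the energies. Barriers start from the first minimum, in gas-phase electronic energy, where nothing else is named. The climb to the top takes an 8.9 kcal/mol barrier in electronic energy. One initial conformer stands behind the barrier. The other scale gives a free energy barrier of 8.4 kcal/mol at 298 K (low modes after Grimme). The second minimum sits 15.2 kcal/mol below the first in electronic energy. That leaves 24.1 kcal/mol in electronic energy for the reverse step. The free energy of the step at 298 K comes to -16.5 kcal/mol.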